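`C1COC([C:2]#[N+:7][S-:4])O1.N#CC[N:8]=[CH2:1]`

When someone quotes the barrier of this step, which number do they mean, given that one saddle point can carry several?

Let us start with the bonds. Two bonds have to be made, C2-N8 and S4-C1, in `C1COC([C:2]#[N+:7][S-:4])O1.N#CC[N:8]=[CH2:1]>>N#CC[N:8]1[C:2](C2OCCO2)=[N:7][S:4][CH2:1]1`. The bond N8-C1 is double on the left and drops to a single bond on the right, and C2-N7 is drawn triple on the left and double on the right. The step drawn here, read from left to right, is a 1,3-dipolar cycloaddition of a nitrile sulfide to an imine.

Now take the molecules one at a time. In `C1COC([C:2]#[N+:7][S-:4])O1`, C2 carries a five-membered ring with two oxygens, and the formal charges stand on N7 and S4. In `N#CC[N:8]=[CH2:1]`, N8 carries a cyanomethyl arm and C1 is a methylene end. The cyano group sits outside the bonds that change. The product `N#CCN1CSN=C1C1OCCO1` holds a new five-membered ring beside the old one, and it has no formal charges.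

So the structures tell us what has to happen, and your question begins from there. How high is the saddle point on the way to that ring? From which structure is the climb counted? Which kind of energy is meant? Does the number move when the method changes, and when a solvent surrounds the molecules?

We need a convention before we can quote anything. Energies are given in electronic energy at ωB97M-V/def2-TZVP//B3LYP-D3(BJ)/def2-SVP in the gas phase and a barrier is counted from the complex of the two partners, unless something else is named. On that footing, the two molecules face a barrier of 8.1 kcal/mol above the complex of the two partners, in electronic energy at ωB97M-V/def2-TZVP//B3LYP-D3(BJ)/def2-SVP in the gas phase.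

Next, keep the structures fixed and change only the method that evaluates them: one set of structures, the saddle point and the minima on both sides as optimised at B3LYP-D3(BJ)/def2-SVP, gives a barrier in electronic energy above the complex of the two partners in the gas phase of 5.3 kcal/mol at B3LYP-D3(BJ)/def2-SVP, 8.0 kcal/mol at B3LYP/6-31G(d), 5.3 kcal/mol at PBE0-D3(BJ)/def2-TZVP, 7.9 kcal/mol at ωB97X-D/def2-SVP and 8.1 kcal/mol at ωB97M-V/def2-TZVP. Each of these values can also be held against the method that optimised the structures. Let us take those comparisons one by one. In electronic energy in the gas phase, the change from B3LYP-D3(BJ)/def2-SVP to B3LYP/6-31G(d)//B3LYP-D3(BJ)/def2-SVP raises the barrier, counted from the complex of the two partners, by 2.7 kcal/mol. For the next pair, in electronic energy in the gas phase, the change from B3LYP-D3(BJ)/def2-SVP to PBE0-D3(BJ)/def2-TZVP//B3LYP-D3(BJ)/def2-SVP moves the barrier, counted from the complex of the two partners, by 0.0 kcal/mol: the two values count as about the same. For the third pair, in electronic energy in the gas phase, the change from B3LYP-D3(BJ)/def2-SVP to ωB97X-D/def2-SVP//B3LYP-D3(BJ)/def2-SVP raises the barrier, counted from the complex of the two partners, by 2.6 kcal/mol.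

Your last question concerns the solvent. The calculation has two solvents, each treated with two continuum models, which makes four entries. Take the first solvent: going from the gas phase to a conductor-like polarizable continuum model of acetonitrile at B3LYP-D3(BJ)/def2-SVP, in electronic energy, moves the barrier, counted from the complex of the two partners, by 0.6 kcal/mol: the two values count as about the same. With its other model, going from the gas phase to the SMD (solvation model based on density) continuum model of acetonitrile at B3LYP-D3(BJ)/def2-SVP, in electronic energy, moves the barrier, counted from the complex of the two partners, by 0.8 kcal/mol: the two values count as about the same. Turning to the second solvent, going from the gas phase to a conductor-like polarizable continuum model of toluene at B3LYP-D3(BJ)/def2-SVP, in electronic energy, moves the barrier, counted from the complex of the two partners, by 0.4 kcal/mol: the two values count as about the same. With its other model, going from the gas phase to the SMD (solvation model based on density) continuum model of toluene at B3LYP-D3(BJ)/def2-SVP, in electronic energy, moves the barrier, counted from the complex of the two partners, by 0.9 kcal/mol: the two values count as about the same.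

That leaves the far side of the saddle point, where the new ring stands. Where does the step lead?

The path has a reaction energy that comes to -36.5 kcal/mol between the minima at the two ends of the path, in electronic energy at B3LYP-D3(BJ)/def2-SVP in the gas phase.

The step has a reaction energy that comes to -43.5 kcal/mol between the minima at the two ends of the path, in electronic energy at ωB97M-V/def2-TZVP//B3LYP-D3(BJ)/def2-SVP in the gas phase.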